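`C[n:1]1[n:2][n:6][c:8](-c2ccc(Cl)cc2)[n:5]1`

The bonds at stake, C8-N6, N1-N2, C8-N5 and N2-N6, carry their atom labels in the reaction as drawn: `C[n:1]1[n:2][n:6][c:8](-c2ccc(Cl)cc2)[n:5]1>>C[N-:1][N+:5]#[C:8]c1ccc(Cl)cc1.[N:2]#[N:6]`. As drawn, from left to right, this step is a loss of dinitrogen from a 2,5-disubstituted tetrazole to a nitrile imine.

The starting material, `C[n:1]1[n:2][n:6][c:8](-c2ccc(Cl)cc2)[n:5]1`, is a five-membered ring of four nitrogens and one carbon. Round the ring the atoms run N1, N2, N6, C8, N5, and back to N1. N1 carries the methyl group. C8, the one ring carbon, carries a phenyl ring with a chlorine at the para position. N2, N6 and N5 are bare ring nitrogens, with no substituent and no hydrogen. The drawing of the reactant shows no formal charges. No other reagent appears in the scheme: one molecule goes in and two come out.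

Two ring bonds have to break: C8-N6 and N1-N2. With those two cut, the N2 and N6 pair is free of the ring, and it leaves as dinitrogen, `[N:2]#[N:6]`, with N2-N6 drawn as a triple bond. No bond joins two atoms that were apart in the ring. The methyl group and the chlorophenyl ring stay on the atoms that carried them, and no bond to either of them changes.

The other fragment is `C[N-:1][N+:5]#[C:8]c1ccc(Cl)cc1`, an open chain of C8, N5 and N1. What is new in it: C8-N5 is drawn as a triple bond, N5 bears a formal positive charge, and N1 bears a formal negative charge.

Counted from the reactant at its lowest located minimum; in this class one molecule passes through the saddle point; all at B3LYP-D3(BJ)/def2-SVP in the gas phase, the geometries and harmonic frequencies too. Added here is the change in zero-point energy, the energy that a molecule's vibrations keep even at absolute zero. The barrier goes from 44.4 kcal/mol in electronic energy to 40.5 kcal/mol with zero-point energy: by -3.9 kcal/mol. 197 reactions of the class are counted: their median correction is -3.7 kcal/mol, and four of five run from -3.9 kcal/mol to -3.6 kcal/mol. For a further reaction of the class: its electronic barrier less 3.7 kcal/mol, margin 0.2 kcal/mol: enough in at least four of five counted reactions. Here: 40.7 kcal/mol with the median correction, 40.5 kcal/mol by the calculation: 0.2 kcal/mol apart, inside the margin.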